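`C1CC1[C:6](/[CH:5]=[CH:8]\[CH:7]=[CH2:1])=[O:2]`

Start with what sits on the reacting atoms. C6 is a ketone carbon: it holds O2 by a double bond, with a cyclopropyl group on one side and the chain on the other. C5 and C8 each bear one hydrogen and share a double bond, with C6 and C7 drawn cis across it. C7 bears one hydrogen as well and is double-bonded to C1, a methylene end with two hydrogens and nothing else. So the one substituent on the whole chain is the cyclopropyl group, on C6, at the oxygen end.

Here is the step as drawn: `C1CC1[C:6](/[CH:5]=[CH:8]\[CH:7]=[CH2:1])=[O:2]>>C1CC1[C:6]1=[CH:5][CH:8]=[CH:7][CH2:1][O:2]1`.

What do you see change? Count the double bonds along the chain of the reactant, from O2 to C1: there are three, O2 to C6, C5 to C8 and C7 to C1, with a single bond between each pair. Now count them in the product: there are two. Where did the third go? Into a new single bond: C1-O2 forms and joins the two ends of the chain, so the open chain becomes a six-membered ring holding one oxygen.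

Walk round that ring with me. C6-O2 drops to a single bond and C5-C6 rises to a double bond, so C6 is still doubly bonded, now to C5, and it bears the ring oxygen and the cyclopropyl group. C8-C5 drops to a single bond and C7-C8 rises to a double bond. C1-C7 drops to a single bond, and C1 stands as a methylene group between C7 and O2. Does the cyclopropyl group take part? As drawn, no: it stands intact on both sides, and no hydrogen moves.

How high is the saddle point for this closure?

Each number in a solvent rests on single points at the gas-phase geometries, in electronic energy at B3LYP-D3(BJ)/def2-SVP, and is set against the gas phase; the barrier is counted from the minimum at the reactant end of the path; up to 0.5 kcal/mol counts as about the same.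

The calculation assigns this closure a barrier of 17.3 kcal/mol in the gas phase.

In the conductor-like model acetonitrile raises the barrier by 0.7 kcal/mol and toluene raises it by 0.4 kcal/mol: the second counts as about the same as in the gas phase.

In SMD acetonitrile leaves the barrier unchanged to the tenth of a kcal/mol and toluene lowers it by 0.2 kcal/mol: both count as about the same as in the gas phase.

For acetonitrile SMD leaves the barrier 0.7 kcal/mol below the conductor-like model's, the larger of the two gaps between the models.

The charges are IAO charges.

The labelled atoms are the six chain atoms as drawn, O2 on C6, then C5, C8, C7 and the methylene end C1: C1-O2 forms, C7-C8 and C5-C6 each rise to a double bond, and C1-C7, C8-C5 and C6-O2 each drop to a single bond.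

Signs aside, the labelled atoms bear about as much charge at the transition state as at the reactant end of the path.

Take 100 steps computed alike whose labelled atoms bear about as much charge, signs aside, at the transition state: acetonitrile in the conductor-like model lowers the barrier in 51 of them, leaves it about the same in 33 and raises it in 16; this step is among the 16 with the higher barrier; in SMD acetonitrile leaves this step's barrier about the same.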